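In the drawn step `C[CH2:9][CH:8](N)[N:6]=[CH2:3]>>N[CH:8]=[N+:6]=[CH-:3].C[CH3:9]`, C8 carries an amino group and one hydrogen, and its other two bonds run to N6 and to C9. C9 is a methylene carbon with a methyl group on it, so C8 bears an ethyl group. N6 is an imine nitrogen, doubly bonded to C3, and C3 is a terminal methylene carbon whose two hydrogens include H3. What is called its class here: steps of two public data sets, computed anew, whose bonds form, break and change in order between the same elements and in the same pattern as this one's.

The reactant `[CH2:3]=[N:6][CH:8](N)[CH2:9]C` is one open-chain molecule of four carbons and two nitrogens, and it is the only molecule on the left of the drawn equation. On the right stand two molecules, `[CH-:3]=[N+:6]=[CH:8]N` and ethane, `C[CH3:9]`. C3-H3 breaks, C8-C9 breaks and C9-H3 forms, so two bonds break and one forms. H3 thereby passes from C3 to C9, and the ethyl group leaves C8 as ethane. The single bond C8-N6 of the reactant rises to a double bond. The new fragment is a chain of C8, N6 and C3 in which N6 stands between two double bonds and carries a formal positive charge, while C3 carries a formal negative charge and one hydrogen. C8 there holds its amino group and its hydrogen, neither of which takes part in a bond change as drawn. The methyl group on C9 likewise stands outside the bonds that change. The reactant and ethane carry no formal charge.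

On geometries from B3LYP-D3(BJ)/def2-SVP throughout: electronic energies in the gas phase, with barriers from the minimum at the reactant end of the path. At B3LYP/def2-SVP this step's barrier is 67.7 kcal/mol, at B3LYP-D3(BJ)/def2-SVP 68.1 kcal/mol: a move by +0.4 kcal/mol. Of its class 48 steps are computed alike: for them that move has a median of -0.2 kcal/mol, and eight of ten lie between -0.7 kcal/mol and +0.2 kcal/mol: this step lies over the upper end of that span. Between B3LYP/def2-SVP and B3LYP-D3(BJ)/def2-SVP the class's median move is small, -0.2 kcal/mol: on a next step of this class computed alike it is the allowance that counts: 0.5 kcal/mol around the barrier at B3LYP/def2-SVP with the median added, as in eight of ten or more of these steps. On this step itself 67.7 kcal/mol with the median added gives 67.5 kcal/mol, 0.6 kcal/mol from the 68.1 kcal/mol at B3LYP-D3(BJ)/def2-SVP: outside that allowance; taken as it is, the barrier at B3LYP/def2-SVP misses that at B3LYP-D3(BJ)/def2-SVP by 0.4 kcal/mol; this step is one of the 48 steps counted. On the same geometries the more reliable ωB97M-V/def2-TZVP gives this step a barrier of 76.8 kcal/mol.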